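`O=[C:2]=[CH2:8].COC[C:7]#[CH:4]`

A methoxymethyl group sits on C7 in `O=[C:2]=[CH2:8].COC[C:7]#[CH:4]>>COC[C:7]1=[CH:4][C:2](=O)[CH2:8]1`, and C4, the other alkyne carbon, bears one hydrogen. The step drawn here, read from left to right, is a [2+2] cycloaddition of a ketene with an alkyne to a cyclobutenone.

What are the two partners? In the ketene, C2 carries the oxygen and is double-bonded to C8, a methylene end with two hydrogens. The alkyne is terminal, and its triple bond joins C4 to C7.

Which bonds are new? C8-C7 forms between the methylene end of the ketene and the alkyne carbon that bears the methoxymethyl group. C2-C4 forms between the carbon that bears the oxygen and the alkyne carbon that bears hydrogen.

Which bonds lose order as drawn? C8-C2 drops to a single bond, and C4-C7 drops to a double bond.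

What ring results? The product has a ring of four carbon atoms.

Barriers are heights above the separated molecules; all barriers rest on electronic energies from B3LYP-D3(BJ)/def2-SVP; every structure stays as optimised in the gas phase; a solvent model changes the energy alone. For this step the calculation gives a barrier of 22.1 kcal/mol in the gas phase and of 20.1 kcal/mol in a conductor-like polarizable continuum model of acetonitrile: a change of -2.0 kcal/mol. With 80 steps of this class counted, the same change of medium shifts the barrier by -1.7 kcal/mol in the median, and by -3.2 kcal/mol to -0.4 kcal/mol in eight of ten; this step is one of the counted; it lies within that span. If a further step of this class is in question, its barrier in the gas phase less 1.7 kcal/mol stands for the one in the conductor-like model of acetonitrile, in most cases within 1.5 kcal/mol (so far does the span reach from its median); the margin is on the shift alone, not on how true the continuum model is; more than half of the median shift is margin here (1.5 kcal/mol of 1.7 kcal/mol): the direction carries to a further step, the size much less so. Worked through for this step, 22.1 kcal/mol less 1.7 kcal/mol equals 20.4 kcal/mol, while the conductor-like model of acetonitrile gives 20.1 kcal/mol, and that leaves 0.3 kcal/mol, inside the margin; the barrier in the gas phase, left as it is, lies 2.0 kcal/mol from the value computed in the conductor-like model of acetonitrile.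

How often such an estimate holds was counted on some computed cases of the class; for further cases it may hold less often.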